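The bond to be made in `COC[C:8]#[N+:7][N-:6][C:1](OC)=[O:2]>>COC[c:8]1[n:7][n:6][c:1](OC)[o:2]1` is C8-O2, and no bond has to be broken. As drawn, from left to right, this step is a ring closure of an N-acyl nitrile imine to a 1,3,4-oxadiazole. The ring closes through the carbonyl oxygen of the alkoxycarbonyl group on nitrogen, not through that group's alkoxy oxygen.

The reactant is an open chain. Its nitrile imine unit runs through C8, N7 and N6, with a triple bond C8-N7, a formal positive charge on N7 and a formal negative charge on N6. C8 carries a methoxymethyl group through that group's methylene carbon. N6 carries C1, the carbonyl carbon of the alkoxycarbonyl group, and C1 holds a methoxy group besides its double bond to O2. Read along the chain from C8, the atoms N7, N6 and C1 separate C8 from O2, and the new bond joins these two ends.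

The product is an uncharged five-membered ring. O2 is its one ring oxygen, bound to both C1 and C8, and N6 and N7 are its two neighbouring ring nitrogens. With the ring written in localised double bonds, C1-O2 drops to a single bond and N6-C1 rises to a double bond. C8-N7, a triple bond in the reactant, is a double bond in the product. The formal charges on N6 and N7 are gone.

Reaction energies are differences between the reactant and the product, each at its lowest located minimum; the energies are electronic, in the gas phase; both levels are run on one set of geometries, from B3LYP-D3(BJ)/def2-SVP. The reaction energy of this step is -20.4 kcal/mol at B3LYP/def2-SVP, -20.6 kcal/mol at B3LYP-D3(BJ)/def2-SVP: a shift of -0.2 kcal/mol. Over 134 counted steps of this class, the same change of level shifts the reaction energy by -0.9 kcal/mol in the median, by -1.0 kcal/mol to -0.5 kcal/mol in eight of ten; this step is among those counted and lies over that span. For a further step of this class, its reaction energy at B3LYP/def2-SVP less 0.9 kcal/mol stands for the one at B3LYP-D3(BJ)/def2-SVP; 0.4 kcal/mol is the margin, that span's farthest reach from its median; what the margin covers is the shift's spread among the counted steps, not the error of either level. For this step the rule yields -20.4 kcal/mol less 0.9 kcal/mol, that is -21.3 kcal/mol; the value computed at B3LYP-D3(BJ)/def2-SVP is -20.6 kcal/mol; the two values lie 0.7 kcal/mol apart, outside the margin. On the same geometries the more reliable ωB97M-V/def2-TZVP gives this step a reaction energy of -30.3 kcal/mol.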